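`CC[C:6]#[N+:7][N-:8]C.C[Si](C)(C)[C:9]#[CH:1]>>CC[c:6]1[n:7][n:8](C)[c:9]([Si](C)(C)C)[cH:1]1`

`CC[C:6]#[N+:7][N-:8]C.c1ccc([C:9]#[CH:1])nc1>>CC[c:6]1[n:7][n:8](C)[c:9](-c2ccccn2)[cH:1]1`

One class holds both reactions shown: taken from left to right as drawn, either one is a 1,3-dipolar cycloaddition of a nitrile imine to an alkyne.

Same in both reactions: the nitrile imine `CC[C:6]#[N+:7][N-:8]C` stands on the left, with ethyl on C6, methyl on N8, a formal plus on N7 and a formal minus on N8. Its partner on the left is a terminal alkyne, C9 triple-bonded to C1, with hydrogen on C1: `C[Si](C)(C)[C:9]#[CH:1]` in the trimethylsilyl member, `c1ccc([C:9]#[CH:1])nc1` in the 2-pyridyl member. The right-hand side is a single molecule each time, `CC[c:6]1[n:7][n:8](C)[c:9]([Si](C)(C)C)[cH:1]1` for the trimethylsilyl member and `CC[c:6]1[n:7][n:8](C)[c:9](-c2ccccn2)[cH:1]1` for the 2-pyridyl member. It has a five-membered ring and no formal charges. Ring atoms, for my own later use: C6, N7, N8, C9, C1. Two bonds are new on the right, for both members: C6-C1 forms and N8-C9 forms. No bond is gone outright as drawn, but C6-N7 and C1-C9, both triple on the left, are triple no longer: each is now a ring bond. The one changed group is the substituent on C9: trimethylsilyl, joined through silicon, in one member; 2-pyridyl, joined through the ring carbon beside the pyridine nitrogen, in the other. It sits right on an atom whose bonds change, on both sides: on the alkyne carbon C9 at left, on the ring carbon C9 at right, where its neighbours are C1 and N8.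

One definition serves both members: right-hand side less left-hand side, taken between the separate, relaxed molecules of the two sides; gas phase and electronic energy are common to the four reaction energies; the same structures, those optimised at B3LYP-D3(BJ)/def2-SVP, are used at both levels; two reaction energies within 1.0 kcal/mol of each other are too close to call; otherwise the more negative one is named as the lower.

At B3LYP-D3(BJ)/def2-SVP, -106.4 kcal/mol is computed as the reaction energy of the trimethylsilyl member, -115.6 kcal/mol as that of the 2-pyridyl member; the 2-pyridyl member's reaction energy is the lower of the two, by 9.2 kcal/mol.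

The reaction energies at B3LYP-D3(BJ)/def2-TZVP are -97.6 kcal/mol (the trimethylsilyl member) and -106.2 kcal/mol (the 2-pyridyl member), so that the 2-pyridyl member lies 8.6 kcal/mol lower.

The 2-pyridyl member's reaction energy less the trimethylsilyl member's equals the energy of an exchange on paper, in which the 2-pyridyl member's reaction runs forwards and the trimethylsilyl member's backwards.

Between B3LYP-D3(BJ)/def2-SVP and B3LYP-D3(BJ)/def2-TZVP the shifts in reaction energy are +8.8 kcal/mol for the trimethylsilyl member, +9.4 kcal/mol for the 2-pyridyl member; the difference reads -9.2 kcal/mol at B3LYP-D3(BJ)/def2-SVP and -8.6 kcal/mol at B3LYP-D3(BJ)/def2-TZVP and so changes by 0.6 kcal/mol.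

For this class the count runs over 114 pairs, which draw on 136 reactions: signs aside, the median is 8.6 kcal/mol for a reaction energy's shift and 0.5 kcal/mol for a difference's change, and 0.9 kcal/mol bounds the change in eight pairs out of ten; a lower member is named at B3LYP-D3(BJ)/def2-SVP in 87 pairs; at B3LYP-D3(BJ)/def2-TZVP that member stays lower in 85, gives way in none, and the call is too close in 2; this pair is part of that count.

Looking ahead to the next pair of this class, estimate the difference at B3LYP-D3(BJ)/def2-TZVP by the one at B3LYP-D3(BJ)/def2-SVP; eight times out of ten the two lie within 0.9 kcal/mol; in 85 of the 87 ranked pairs the lower member stays the same; the 0.5 kcal/mol of a difference compares with 8.6 kcal/mol for a reaction energy on its own: at least double; what is measured is the change of level, not the error of either level.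

For this pair the rule is off by 0.6 kcal/mol, a miss within the 0.9 kcal/mol that covers eight pairs in ten; the ranking is the same both times: the 2-pyridyl member lies lower at B3LYP-D3(BJ)/def2-SVP and at B3LYP-D3(BJ)/def2-TZVP.

How often such an estimate holds was counted on some computed cases of the class; for further cases it may hold less often.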